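`N#C[C:3]([CH:5]=[CH2:8])=[CH2:7].C=CC(=O)[CH:1]=[CH2:9]`

Student: How high is the barrier when these two molecules close a ring, and what does the transition state look like?

Tutor: Let me start with what a forecaster thought who saw only the drawn structures and had no computed number at hand. The forecaster reasoned that the cyano group on C3 pulls electron density out of the four-carbon unit. It reasoned likewise that the carbonyl group pulls density away from C1 and C9. With both molecules short of electrons, the forecaster expected a poor pairing of orbitals and a barrier above that of a diene carrying a donor group. It also expected the cost of bringing two separate molecules together to come on top of the electronic part.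

On the two new bonds, the forecaster argued that C1 carries the carbonyl group and that C9 is a bare methylene end. It argued in the same way that C7 stands next to the cyano-bearing C3 and that C8 is the unsubstituted end. Bonding between C8 and C9 should therefore be the tighter contact at the saddle point, and C7-C1 should be the longer one. Finally, the forecaster pictured new bonds neither very long nor nearly made, and it guessed a central transition state.

Now the structures themselves, and then the calculation. To fix names, partner A is `[CH2:8]=[CH:5][C:3](=[CH2:7])C#N`, which bears C3, C5, C7 and C8, and partner B is `C=CC(=O)[CH:1]=[CH2:9]`, which bears C1 and C9. The whole change reads `N#C[C:3]([CH:5]=[CH2:8])=[CH2:7].C=CC(=O)[CH:1]=[CH2:9]>>C=CC(=O)[C@H:1]1[CH2:7][C:3](C#N)=[CH:5][CH2:8][CH2:9]1`. C8-C9 forms and C7-C1 forms, so a ring closes. In the drawing C8-C5 drops to a single bond, C3-C7 drops to a single bond, and C9-C1 drops to a single bond. C5-C3 rises to a double bond. The second vinyl arm on the carbonyl group, the carbonyl group itself and the cyano group are drawn the same on both sides. At the saddle point the reacting atoms form a ring of six atoms, and the path studied is the exo one with the carbonyl group s-cis to the reacting C9-C1 double bond.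

Geometry comes before energy. In the optimised saddle point we find C8-C9 at 2.14 Å at the transition state. The forecast of 2.15 Å for C8-C9 is 0.01 Å longer than the calculated value and counts as a hit. The other contact shows up as C7-C1 at 2.45 Å. For this second distance, the forecast of 2.30 Å for C7-C1 is 0.15 Å shorter than the calculated value and counts as a hit.

Next you will want to know what holds the two molecules together at that point. A word on terms: by bond order is meant the Wiberg bond order in the IAO basis, by charge the IAO charge, at B3LYP-D3(BJ)/def2-SVP. Between the molecules, the bond order of C8-C9 at the transition state, 0.40, is larger than that of C7-C1, 0.26. Inside partner A the calculation has a bond order of 1.51 for C8-C5 at the transition state, a bond order of 1.51 for C3-C7 and a bond order of 1.28 for C5-C3. As for electrons passing from one molecule to the other, partner A has given up 0.05 e of charge at the transition state. On the frontier orbitals, the gap from the HOMO of partner A to the LUMO of partner B at B3LYP-D3(BJ)/def2-SVP, 5.0 eV, and the gap from the HOMO of partner B to the LUMO of partner A at B3LYP-D3(BJ)/def2-SVP, 4.9 eV, are about the same.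

What does it cost to bend each molecule into shape? Here energies begin, and their convention has to be stated: the level is ωB97M-V/def2-TZVP//B3LYP-D3(BJ)/def2-SVP in the gas phase and the energies are given in free energy (low modes after Grimme, 1 atm), unless something else is named; a barrier is counted from the separated molecules. On the bending, the electronic distortion energy of partner A at B3LYP-D3(BJ)/def2-SVP in the gas phase, 16.5 kcal/mol, is larger than that of partner B, 7.7 kcal/mol. Against this stands an electronic interaction energy of -16.3 kcal/mol between the two distorted partners at the transition state at B3LYP-D3(BJ)/def2-SVP in the gas phase.

Now to your first question, the height of the climb. Several functionals were applied to one and the same geometry: the barrier in free energy (low modes after Grimme, 1 atm) above the separated molecules in the gas phase, always with the saddle point and the minima on both sides as optimised at B3LYP-D3(BJ)/def2-SVP, comes to 23.2 kcal/mol at B3LYP-D3(BJ)/def2-SVP, 25.5 kcal/mol at M06-2X/6-31G(d), 28.4 kcal/mol at M06-2X/def2-TZVP, 27.6 kcal/mol at ωB97X-D/def2-SVP and 29.7 kcal/mol at ωB97M-V/def2-TZVP. Regarding that last value, the blind forecast of 28.0 kcal/mol for the barrier in free energy (low modes after Grimme, 1 atm) above the separated molecules at ωB97M-V/def2-TZVP//B3LYP-D3(BJ)/def2-SVP in the gas phase lies 1.7 kcal/mol under the calculated value and counts as a hit. On the far side of the saddle point lies a reaction energy of -29.3 kcal/mol in free energy (low modes after Grimme, 1 atm) between the separate, relaxed molecules of the two sides at ωB97M-V/def2-TZVP//B3LYP-D3(BJ)/def2-SVP in the gas phase.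

That leaves the look of the transition state, which is a question of how much of the bonding change is done there. Along the way, along the path the bonds change in one stage. For the forming bonds, on average the two forming bonds stand at 33% of their change in bond order at the transition state. On where the saddle point sits along the path, the blind forecast that the transition state would be central does not hold: the transition state is early.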